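Shown the reaction `n1cnc2n(c(Sc3sc4[c:7]([Cl:4])cccc4n3)nc2c1N)CCCC.c1[n-:2]ccc1>>Nc1c2nc(Sc3sc4c(ccc[c:7]4-[n:2]4cccc4)n3)n(c2ncn1)CCCC.[Cl-:4]`, the forecaster judged the ring around C7 to be only weakly activated.

In kind, the step is an attack of an anionic nucleophile at an aromatic carbon that carries a halogen.

In the substrate, chlorine sits on C7, and a sulfur atom links two fused ring systems. The pyrrolide is a five-membered ring. Its formal negative charge sits on N2. Two bonds change: C7-N2 forms and C7-Cl4 breaks.

The forecaster reasoned that no nitro or cyano group stood ortho or para to C7. It reasoned that the fused thiazole could spread negative charge only modestly. The forecaster thought that the mild inductive pull of the sulfur would add little help. The nucleophile was expected to be mediocre because its charge was spread over its ring. It reasoned that the anion would gain little from attacking a neutral arene. The forecaster assumed that an ion-dipole minimum would deepen the well from which the barrier would be counted. The forecaster inferred its figure for the barrier from these points.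

For the geometry, the forecaster reasoned that a poor acceptor could hold little charge. It concluded that bond making and bond breaking would have to run together. The forecaster pictured a new carbon-nitrogen bond that had come a good distance at the saddle point. It expected the carbon-chlorine bond to be clearly stretched there because the departure of chloride should relieve the charge in the ring.

OrbMol v2 (a neural network potential) produced the energies and coordinates. The scale is gas-phase free energy (low modes after Grimme, 298 K, 1 atm), from the partners' complex, if nothing else is said.

For this step the calculation arrives at an 18.7 kcal/mol barrier. The blind forecast of 27.0 kcal/mol for the barrier lies 8.3 kcal/mol over the calculated value. For the overall step, the computed figure is a -26.8 kcal/mol reaction energy, between the path's two minima, the products lying together as one complex. One initial conformer underlies the barrier.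

The bonds come next. GFN2-xTB provided charges and Wiberg bond orders. The two changing bonds carry a bond order of 0.41 for C7-N2 at the transition state and a bond order of 0.90 for C7-Cl4.

For the new bond, the computation finds C7-N2 of length 1.41 Å in the path's last minimum and C7-N2 at 1.96 Å at the transition state. The guess of 1.80 Å for C7-N2 is 0.16 Å shorter than the calculated value.

The bond to chlorine appears as C7-Cl4 at 1.74 Å at the reactant end and C7-Cl4 at 1.79 Å in the transition state. The forecast of 2.13 Å for C7-Cl4 is 0.34 Å longer than the calculated value. The potential mimics ωB97M-V/def2-TZVPD. To match DFT on steps of this kind, the energy of the saddle point was lowered by three tenths of a kcal/mol.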